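What would a forecaster notice first in these two structures? Look at them yourself: `C[C:1]1(C)[S:3][CH:7]=[CH:2][CH:4]=[C:9]1c1ccoc1>>C[C:1](C)=[C:9](c1ccoc1)/[CH:4]=[CH:2]\[CH:7]=[S:3]`. The forecaster thought first of the two methyl groups on C1. It reasoned that they make that carbon tertiary and the bond from sulfur to it weak.

The step drawn here, read from left to right, is a six-electron ring opening of a 2H-thiopyran, in which the bond from sulfur to the saturated ring carbon breaks, to an open-chain thiocarbonyl compound with a cis middle double bond.

Which bonds have to change? Walk around the ring with me: S3, C7, C2, C4, C9, C1, and back to S3, six atoms in all. C1 carries the two methyl groups, and C9 carries a furan ring. S3-C1 breaks. S3-C7, C4-C2 and C1-C9 each rise to a double bond, while C9-C4 and C2-C7 each drop to a single bond. Nothing else in the drawing differs, apart from the cis middle double bond that you can read off the chain on the right.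

Now follow the forecaster's reasoning as you would at the board. Which way should the substituents push? The forecaster argued that the new C1-C9 double bond would carry four substituents and help the product side. It reasoned that the furan ring on C9 would conjugate with the new diene. The forecaster concluded that these groups would make the cleavage easier than in the bare ring.

What pulls the other way? The forecaster judged the carbon-sulfur double bond of the open form to be poorly stabilised, so the open form should sit above the ring. The opening should then need a taller barrier than the reverse closure.

And the transition state? The forecaster reasoned that an uphill step should give a transition state that looks like the open product. It expected a late transition state, with the sulfur-carbon bond stretched well beyond a normal single bond.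

Now you can turn to the calculation. One convention comes first: energies are given in electronic energy at ωB97M-V/def2-TZVP//B3LYP-D3(BJ)/def2-SVP in the gas phase and a barrier is counted from the reactant at its lowest located minimum, unless something else is named.

Start with the two ends of the path. Between the ring and the open chain, the calculation reports a reaction energy of 19.7 kcal/mol in electronic energy between the reactant and the product, each at its lowest located minimum at ωB97M-V/def2-TZVP//B3LYP-D3(BJ)/def2-SVP in the gas phase.

How high is the climb between them? The answer is a barrier of 30.8 kcal/mol in electronic energy above the reactant at its lowest located minimum at ωB97M-V/def2-TZVP//B3LYP-D3(BJ)/def2-SVP in the gas phase. The blind forecast of 30.0 kcal/mol for the barrier in electronic energy above the reactant at its lowest located minimum at ωB97M-V/def2-TZVP//B3LYP-D3(BJ)/def2-SVP in the gas phase proved 0.8 kcal/mol too low, which counts as a hit.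

What about the bond that breaks? Follow it along the path and you meet S3-C1 measuring 1.87 Å at the reactant end of the path, and then S3-C1 measuring 2.66 Å at the transition state. The forecast of 2.35 Å for S3-C1 proved 0.31 Å too short.

How far has each bond come at the top? You need one more convention for that question: the bond orders are of Wiberg's kind, in the IAO basis and the charges are IAO charges, at B3LYP-D3(BJ)/def2-SVP.

Look at the two atoms of the breaking bond. The path starts with S3 with a charge of 0.16 e at the reactant end of the path and C1 with a charge of -0.01 e. At the saddle point you find S3 with a charge of -0.06 e at the transition state and C1 with a charge of 0.12 e.

Stay at that point and go through the bonds one by one. The bond to the saturated ring carbon comes out with a bond order of 0.27 for S3-C1. S3-C1 has made 74% of its change in bond order. Next come a bond order of 1.57 for S3-C7, a bond order of 1.42 for C1-C9 and a bond order of 1.47 for C4-C2. The remaining pair shows a bond order of 1.29 for C9-C4 and a bond order of 1.35 for C2-C7.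

Does the path pass through any intermediate stage? Along the path the bonds change in one stage.

As for the position of the saddle point on that path, the blind forecast that the transition state would be late holds: this is a late transition state.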